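The question: for the step `CC(C)[C:4]#[N+:8][O-:2].c1coc([C:9]#[N:1])n1>>CC(C)[c:4]1[n:8][o:2][c:9](-c2ncco2)[n:1]1`, where partner A is `CC(C)[C:4]#[N+:8][O-:2]`, which bears O2, C4 and N8, and partner B is `[N:1]#[C:9]c1ncco1`, which bears N1 and C9, which bonds change, what does the transition state look like, how high is the barrier and where does the step end?

The answer starts with the frontier orbitals. Partner A has the HOMO of partner A at -6.8 eV at B3LYP-D3(BJ)/def2-SVP and the LUMO of partner A at 0.6 eV at B3LYP-D3(BJ)/def2-SVP. Partner B has the HOMO of partner B at -7.7 eV at B3LYP-D3(BJ)/def2-SVP and the LUMO of partner B at -2.0 eV at B3LYP-D3(BJ)/def2-SVP. Which occupied orbital stands nearer to an empty orbital of the other partner? The gap from the HOMO of partner A to the LUMO of partner B at B3LYP-D3(BJ)/def2-SVP, 4.7 eV, is smaller than the gap from the HOMO of partner B to the LUMO of partner A at B3LYP-D3(BJ)/def2-SVP, 8.3 eV.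

The step drawn here, read from left to right, is a 1,3-dipolar cycloaddition of a nitrile oxide to a cyano group.

Two bonds must form, C4-N1 and O2-C9, and they close a five-membered ring of C4, N8, O2, C9 and N1. Which groups stand on the reacting atoms? The isopropyl group stands on C4, and C9 carries the second ring, of five atoms with one oxygen and one nitrogen.

How long are the new bonds at the saddle point? The optimised structure, with a single imaginary frequency of 382i cm-1, has C4-N1 at 2.07 Å and O2-C9 at 2.18 Å at the transition state. How far has each bond come? Bond orders are Wiberg bond orders in the IAO basis, at B3LYP-D3(BJ)/def2-SVP. The calculation finds a bond order of 0.30 for C4-N1 at the transition state and a bond order of 0.24 for O2-C9. The bonds present from the start stand at a bond order of 2.15 for C4-N8, a bond order of 2.54 for N1-C9 and a bond order of 1.34 for N8-O2. The two forming bonds have made 23% of their change in bond order on average, and at the transition state, C4-N1 and O2-C9 are about equally far along. Where does this point lie on the path? The transition state is early, and along the path the bonds change in one stage.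

Now the energies. The setting, unless another is named: electronic energy, ωB97X-D/def2-TZVP//B3LYP-D3(BJ)/def2-SVP, the gas phase, with a barrier measured from the separated molecules. How high is the climb? The calculation gives a barrier of 14.8 kcal/mol at ωB97X-D/def2-TZVP//B3LYP-D3(BJ)/def2-SVP in the gas phase, in electronic energy, above the separated molecules. What does it cost to bring each partner into its transition-state shape? The electronic distortion energy of partner A at B3LYP-D3(BJ)/def2-SVP in the gas phase, 20.3 kcal/mol, is larger than that of partner B, 4.9 kcal/mol. How does that cost meet the attraction between the partners? The 20.3 kcal/mol of electronic energy to distort partner A, the 4.9 kcal/mol of electronic energy to distort partner B and the electronic interaction energy of -16.5 kcal/mol between them add up to the barrier of 8.7 kcal/mol in electronic energy above the separated molecules at B3LYP-D3(BJ)/def2-SVP in the gas phase. Where does the step end? The two sides lie apart by a -59.4 kcal/mol reaction energy at ωB97X-D/def2-TZVP//B3LYP-D3(BJ)/def2-SVP in the gas phase, in electronic energy, between the separate, relaxed molecules of the two sides.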